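We start with the bonds to make and break, and they stand on the board here: `CS[C:6](=[S:3])[O:9][CH2:2]/[CH:7]=[CH:4]/C=O>>CS[C:6]([S:3][C@H:4](C=O)[CH:7]=[CH2:2])=[O:9]`. S3-C4 forms and O9-C2 breaks. As drawn, from left to right, this step is a [3,3] rearrangement of an O-allylic thiono compound to the S-allylic thiolo compound, drawn as one step.

Let us read the left side slowly. C6 carries S3 through a double bond, O9 through a single bond, and also the methylthio group. O9 is bonded to the methylene carbon C2, C2 is joined to C7, and C7 is double-bonded to C4, which bears the aldehyde group. Now the right side. S3 is bonded to C4, C6-O9 rises to a double bond, and S3-C6 drops to a single bond. Along the carbon chain, C2-C7 rises to a double bond and C7-C4 drops to a single bond.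

The saddle point and the minima on both sides are optimised at B3LYP-D3(BJ)/def2-SVP. At the saddle point the reacting atoms S3, C6, O9, C2, C7 and C4 form a ring of six atoms, and the shape is a chair. Every other level on our board is a single point on those structures.

Three things are open. How high is the barrier where the structures were optimised? What does the reaction energy come to? And how far do these numbers differ from one level to the next?

For the energies we take the setting, unless another is named: electronic energy, B3LYP-D3(BJ)/def2-SVP, the gas phase, with a barrier measured from the reactant at its lowest located minimum. On the climb to the saddle point, the calculation gives a barrier that comes to 27.7 kcal/mol in electronic energy above the reactant at its lowest located minimum at B3LYP-D3(BJ)/def2-SVP in the gas phase. For the product end we write down a -8.0 kcal/mol reaction energy in electronic energy between the reactant and the product, each at its lowest located minimum at B3LYP-D3(BJ)/def2-SVP in the gas phase.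

Now we move to the next column on the board. What stands there for the saddle point? On those geometries we write down a barrier that comes to 34.6 kcal/mol in electronic energy above the reactant at its lowest located minimum at M06-2X/6-31G(d)//B3LYP-D3(BJ)/def2-SVP in the gas phase. Its product end comes out as a -6.0 kcal/mol reaction energy in electronic energy between the reactant and the product, each at its lowest located minimum at M06-2X/6-31G(d)//B3LYP-D3(BJ)/def2-SVP in the gas phase. In electronic energy in the gas phase, the change from B3LYP-D3(BJ)/def2-SVP to M06-2X/6-31G(d)//B3LYP-D3(BJ)/def2-SVP raises the barrier, counted from the reactant at its lowest located minimum, by 6.9 kcal/mol.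

One more column remains. Here, on the same geometries, the saddle point stands at a barrier that comes to 34.4 kcal/mol in electronic energy above the reactant at its lowest located minimum at ωB97X-D/def2-TZVP//B3LYP-D3(BJ)/def2-SVP in the gas phase. The product end is entered with a -9.3 kcal/mol reaction energy in electronic energy between the reactant and the product, each at its lowest located minimum at ωB97X-D/def2-TZVP//B3LYP-D3(BJ)/def2-SVP in the gas phase. In electronic energy in the gas phase, the change from B3LYP-D3(BJ)/def2-SVP to ωB97X-D/def2-TZVP//B3LYP-D3(BJ)/def2-SVP raises the barrier, counted from the reactant at its lowest located minimum, by 6.7 kcal/mol.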